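What changes in the step `C1CCC(C2([S@@H+:6][SiH2-:2])CC2)C1>>C1CCC(C2([S:6][SiH3:2])CC2)C1`, and how high is its barrier? In the reactant, S6 bears three groups: the hydrogen H6, the silicon atom Si2 and a carbon of a three-membered ring. That ring carbon carries no hydrogen; its fourth bond goes to a cyclopentyl group, a saturated five-membered ring. The step drawn here, read from left to right, is a shift of a hydrogen from sulfur to silicon in the Lewis adduct of a silylene with a single thiol molecule, the second half of the insertion into the S-H bond, computed in the gas phase. The reactant is drawn with two formal charges on neighbouring atoms: plus on the three-coordinate S6 and minus on Si2, which holds two hydrogens. S6 and Si2 are directly bonded, so H6 passes between neighbouring atoms. The S6-H6 bond breaks and the Si2-H6 bond forms in the same step. The product has no formal charges: Si2 now bears three hydrogens, the former H6 among them, and S6 bears two groups, Si2 and the ring carbon. On geometries from B3LYP-D3(BJ)/def2-SVP throughout: electronic energies in the gas phase, with barriers from the reactant at its lowest located minimum. 20.1 kcal/mol at M06-2X/def2-TZVP, 21.2 kcal/mol at ωB97M-V/def2-TZVP: this step's barrier moves by +1.1 kcal/mol between the two. The moves of 141 steps computed alike in its class have the median +1.0 kcal/mol; eight of ten are found in the span from +0.7 kcal/mol to +1.3 kcal/mol: this step lies inside that span. For a next step of this class computed alike, add the class's median to its barrier at M06-2X/def2-TZVP and allow 0.3 kcal/mol either way for the barrier at ωB97M-V/def2-TZVP: of the steps counted, eight of ten or more bear that out. By themselves this step's two barriers differ by 1.1 kcal/mol; with the median added the sum reads 21.1 kcal/mol and misses by 0.1 kcal/mol: within the allowance. This step is one of the 141 steps counted.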